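In `C1CCCN1CC#C[C@H:9]1CCCCCN1C(C)=O.c1ccc2C(=O)[N:7](C(c2c1)=O)[O:8]>>N1([C:9](C#CCN2CCCC2)CCCCC1)C(=O)C.c1ccc2c(C([N:7]([OH:8])C2=O)=O)c1`, the bonds to make and break are H9-O8, which forms, and C9-H9, which breaks. In kind, the step is a hydrogen atom transfer to the phthalimide N-oxyl radical.

Now look at what surrounds the reacting atoms. The substrate holds a seven-membered ring with an acetyl group on its nitrogen. Where is C9? It is the ring carbon next to that nitrogen, and besides H9 it carries an alkyne carbon; the alkyne runs on to a methylene group and then to the nitrogen of a pyrrolidine ring. And on the phthalimide oxyl? O8 is bonded to N7, and N7 is bonded to two carbonyl carbons. O8 is drawn as the radical centre there; among the products, you will find the radical centre drawn on C9.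

That leaves you with some questions. How far does H9 stand from each of its two neighbours at the transition state? What does N7-O8 do, a bond drawn single on both sides? And how large is the barrier?

Take the bond to be broken: it shows C9-H9 of length 1.09 Å at the reactant end of the path. What does the transition state look like? It has 1.23 Å for H9-O8 and 1.32 Å for C9-H9 at the saddle. The bond formed in the step shows H9-O8 measuring 0.98 Å at the path's product end.

Now for N7-O8: the computation shows N7-O8 measuring 1.25 Å at the reactant end of the path, N7-O8 measuring 1.32 Å in the transition structure and N7-O8 measuring 1.36 Å at the product end of the path.

On to the energies. Before any energy, note that counting starts at the two partners' complex, with gas-phase electronic energy. Both energies and geometries rest on OrbMol v2 (a neural network potential). The potential was trained to match ωB97M-V/def2-TZVPD. A small network taught on like steps at the potential's target DFT level adjusted the electronic energies and left the geometries unchanged.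

How high, then, is the barrier? The computation shows a 20.1 kcal/mol barrier. And where does the step come out? It comes out with a -1.5 kcal/mol reaction energy from the first minimum to the last, with the products together as one complex. Only one starting arrangement and conformer of the partners was followed. Zero-point energy is not part of the electronic energies, while a hydrogen moves in this step.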